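`CCC(=O)[N-:4][N+:2](C)=[CH2:6].Br[C:9]#[CH:1]`

The propanoyl group sits on N4 of `[CH2:6]=[N+:2](C)[N-:4]C(=O)CC`, the nitrogen with the formal negative charge. Next to it stands N2, which has the formal positive charge and bears a methyl group. C6 is a methylene carbon, joined to N2 by a double bond and carrying two hydrogens. The second molecule, `[CH:1]#[C:9]Br`, is an alkyne: bromine sits on C9, hydrogen sits on C1, and a triple bond joins the two carbons. The chain N4, N2, C6 has two ends and the alkyne has two carbons. Two pairings are open.

The substituted carbon at nitrogen path, `CCC(=O)[N-:4][N+:2](C)=[CH2:6].Br[C:9]#[CH:1]>>CCC(=O)[N:4]1[N:2](C)[CH2:6][CH:1]=[C:9]1Br`, joins C6 to C1 and N4 to C9: C6-C1 forms, N4-C9 forms, and the bromine stands on the ring carbon bonded to N4 in `CCC(=O)N1C(Br)=CCN1C`. The substituted carbon at carbon path, `CCC(=O)[N-:4][N+:2](C)=[CH2:6].Br[C:9]#[CH:1]>>CCC(=O)[N:4]1[N:2](C)[CH2:6][C:9](Br)=[CH:1]1`, joins C6 to C9 and N4 to C1: C6-C9 forms, N4-C1 forms, and the bromine stands on the ring carbon bonded to C6 in `CCC(=O)[N:4]1[CH:1]=[C:9](Br)[CH2:6][N:2]1C`. Both products are drawn with a five-membered ring that holds two adjacent nitrogens. In both paths C6-N2 drops to a single bond and the bond between C1 and C9 drops to a double bond.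

The forecaster reasoned that the propanoyl group would draw the lone pair of N4 into its carbonyl. It reasoned, mistakenly, that this delocalization would make C6 the better nucleophile: in an azomethine imine such as this one, the nucleophilic end is the terminal nitrogen, N4. The forecaster thought that the bromine would make C9 the better electrophilic carbon of the alkyne. The forecaster thought that pairing C6 with C9 would then be best for the frontier orbitals. A bromine arriving at the methylene end should also cost little, and one brought next to N4 and its propanoyl group should cost some. The forecaster expected that the substituted carbon at carbon path would have the lower barrier.

Energies are given in electronic energy at ωB97M-V/def2-TZVP//B3LYP-D3(BJ)/def2-SVP in the gas phase, unless something else is named, and a barrier is counted from the separated molecules. The blind forecast that the substituted carbon at carbon path would have the lower barrier does not hold: the barrier in electronic energy above the separated molecules at ωB97M-V/def2-TZVP//B3LYP-D3(BJ)/def2-SVP in the gas phase on the substituted carbon at nitrogen path, 10.9 kcal/mol, and that on the substituted carbon at carbon path, 11.8 kcal/mol, are about the same.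

With both barriers named, the next question is how far each path has come at its saddle point. The bond orders are of Wiberg's kind, in the IAO basis, at B3LYP-D3(BJ)/def2-SVP. The transition state is early in both paths. For the pairing of C6 with C1 and N4 with C9, C6-C1 has made 31% of its change in bond order at the transition state of the substituted carbon at nitrogen path, and N4-C9 has made 17% of its change in bond order. The two forming bonds have made 24% of their change in bond order on average. Turning to the pairing of C6 with C9 and N4 with C1, C6-C9 has made 25% of its change in bond order at the transition state of the substituted carbon at carbon path, and N4-C1 has made 19% of its change in bond order. The two forming bonds have made 22% of their change in bond order on average.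

Set side by side, the barrier in electronic energy above the separated molecules at ωB97M-V/def2-TZVP//B3LYP-D3(BJ)/def2-SVP in the gas phase of the substituted carbon at carbon path and that of the substituted carbon at nitrogen path lie 0.9 kcal/mol apart, which counts as about the same. The substituted carbon at nitrogen path and the substituted carbon at carbon path lie too close to name a winner.

What separates the two saddle points comes next, one question at a time. A synchronicity value attaches to each of them: the synchronicity at the transition state of the substituted carbon at carbon path, 0.86, is larger than that at the transition state of the substituted carbon at nitrogen path, 0.70. How far have the forming bonds come on the two paths, counted as pairs? The mean share of their change in bond order that the two forming bonds have made at the transition state of the substituted carbon at nitrogen path, 24%, and that at the transition state of the substituted carbon at carbon path, 22%, are about the same.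

The two products differ in where the bromine stands on the ring. For these two, the reaction energy in electronic energy between the separate, relaxed molecules of the two sides at ωB97M-V/def2-TZVP//B3LYP-D3(BJ)/def2-SVP in the gas phase on the substituted carbon at carbon path, -68.3 kcal/mol, is lower than that on the substituted carbon at nitrogen path, -64.9 kcal/mol. A second pair of barriers stands beside the first: the barrier in electronic energy above the separated molecules at B3LYP-D3(BJ)/def2-SVP in the gas phase on the substituted carbon at nitrogen path, 6.5 kcal/mol, and that on the substituted carbon at carbon path, 7.0 kcal/mol, are about the same.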